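Which of all these numbers is the barrier of this step?

Start with what sits on the reacting atoms in `CC(=O)[N-:6]/[N+:7](C)=[N:2]/C.C=CC[CH:4]=[CH2:5]>>C=CC[C@@H:4]1[N:2](C)[N:7](C)[N:6](C(C)=O)[CH2:5]1`. N6 carries the acetyl group and the formal negative charge, N7 carries a methyl group and the formal positive charge, and N2 carries a methyl group. On the other partner, C4 carries the allyl group and C5 is a methylene end. Two new bonds form: N2-C4 and N6-C5. C4-C5 and N2-N7 each drop to a single bond. The product ring holds five atoms: three nitrogens and two carbons. The step drawn here, read from left to right, is a 1,3-dipolar cycloaddition of an azimine to an alkene.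

What could one say before any calculation? The forecaster reasoned that the acetyl group would delocalise the charge on N6 and make the dipole less reactive. The forecaster expected the alkene to act as an ordinary terminal olefin. It expected a barrier typical of a stabilised dipole with an unactivated alkene and raised further by lost conjugation at N6 and by the alkyl group on the reacting carbon. For the energy of the whole step, the forecaster reasoned that trading two pi bonds for two sigma bonds and quenching the charge separation would make the reaction strongly downhill. It expected the adjacent nitrogen-nitrogen single bonds and the acetyl group's lost conjugation to hold that energy back.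

Now take the calculation, one saddle point throughout. Energies are given in electronic energy at ωB97M-V/def2-TZVP//B3LYP-D3(BJ)/def2-SVP in the gas phase, unless something else is named, and a barrier is counted from the separated molecules. The calculation finds a 9.0 kcal/mol barrier in electronic energy above the separated molecules at ωB97M-V/def2-TZVP//B3LYP-D3(BJ)/def2-SVP in the gas phase. The blind forecast of 14.0 kcal/mol for the barrier in electronic energy above the separated molecules at ωB97M-V/def2-TZVP//B3LYP-D3(BJ)/def2-SVP in the gas phase came out 5.0 kcal/mol too high.

Next, change the kind of energy. Zero-point energy is the vibrational energy that a molecule retains even in its lowest state. With that term included, the step shows an 11.0 kcal/mol barrier in electronic energy with zero-point energy above the separated molecules at ωB97M-V/def2-TZVP//B3LYP-D3(BJ)/def2-SVP in the gas phase. Enthalpy comes next, with a 9.9 kcal/mol barrier in enthalpy above the separated molecules at ωB97M-V/def2-TZVP//B3LYP-D3(BJ)/def2-SVP in the gas phase. Free energy then brings a 25.4 kcal/mol barrier in free energy (harmonic, 1 atm) above the separated molecules at ωB97M-V/def2-TZVP//B3LYP-D3(BJ)/def2-SVP in the gas phase. Changing the treatment of the low modes leaves a 25.1 kcal/mol barrier in free energy (low modes after Grimme, 1 atm) above the separated molecules at ωB97M-V/def2-TZVP//B3LYP-D3(BJ)/def2-SVP in the gas phase. Changing the standard state gives a 23.5 kcal/mol barrier in free energy (harmonic, 1 M) above the separated molecules at ωB97M-V/def2-TZVP//B3LYP-D3(BJ)/def2-SVP in the gas phase. Making both changes gives a 23.2 kcal/mol barrier in free energy (low modes after Grimme, 1 M) above the separated molecules at ωB97M-V/def2-TZVP//B3LYP-D3(BJ)/def2-SVP in the gas phase.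

Now keep the geometries and change the method. The barrier in electronic energy above the separated molecules in the gas phase, always with the saddle point and the minima on both sides as optimised at B3LYP-D3(BJ)/def2-SVP, comes to 2.3 kcal/mol at B3LYP-D3(BJ)/def2-SVP, 14.0 kcal/mol at B3LYP/6-31G(d), 6.9 kcal/mol at PBE0-D3(BJ)/def2-TZVP and 9.0 kcal/mol at ωB97M-V/def2-TZVP. Taken one at a time, going from B3LYP-D3(BJ)/def2-SVP to B3LYP/6-31G(d)//B3LYP-D3(BJ)/def2-SVP, in electronic energy in the gas phase, raises the barrier, counted from the separated molecules, by 11.8 kcal/mol. In the same way, going from B3LYP-D3(BJ)/def2-SVP to PBE0-D3(BJ)/def2-TZVP//B3LYP-D3(BJ)/def2-SVP, in electronic energy in the gas phase, raises the barrier, counted from the separated molecules, by 4.6 kcal/mol.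

Last comes where the step leads. The path ends with a -31.2 kcal/mol reaction energy in electronic energy between the minima at the two ends of the path at B3LYP-D3(BJ)/def2-SVP in the gas phase. The step also has a -35.9 kcal/mol reaction energy in electronic energy between the minima at the two ends of the path at ωB97M-V/def2-TZVP//B3LYP-D3(BJ)/def2-SVP in the gas phase. The two sides show a -45.8 kcal/mol reaction energy in electronic energy between the separate, relaxed molecules of the two sides at ωB97M-V/def2-TZVP//B3LYP-D3(BJ)/def2-SVP in the gas phase. The blind forecast of -30.0 kcal/mol for the reaction energy in electronic energy between the separate, relaxed molecules of the two sides at ωB97M-V/def2-TZVP//B3LYP-D3(BJ)/def2-SVP in the gas phase came out 15.8 kcal/mol too high.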